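Let us start at the reactant end of the path, with both molecules on the board and every bond as drawn. Here is the step we want to follow: `FC(F)[CH2:1][OH:4].Clc1cccc(C[CH:9]=[O:6])c1>>FC(F)[CH:1]=[O:4].Clc1cccc(C[CH2:9][OH:6])c1`

As drawn, from left to right, this step is an uncatalysed transfer of two hydrogens from an alcohol to a carbonyl group.

Take the alcohol on the left. C1 carries O4, and O4 carries H4; C1 also carries H1, one further hydrogen, and a carbon with two fluorines on it. Now the molecule on the right. C9 is the carbonyl carbon of an aldehyde, double-bonded to O6, and a methylene group links it to a benzene ring with a chlorine on it.

Reading across the arrow, we see H1 pass from C1 to C9 and H4 pass from O4 to O6. So two bonds break, H1-C1 and O4-H4, and two form, H1-C9 and H4-O6. C1-O4 gains double-bond character in the new aldehyde, and C9-O6 drops to a single bond in the new alcohol. The fluorines, the chlorine and the ring stay as drawn on both sides.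

We fix our terms now, ahead of any number. The setting, unless another is named: electronic energy, B3LYP-D3(BJ)/def2-SVP, the gas phase, with a barrier measured from the complex of the two partners. Charges are IAO charges and bond orders are Wiberg bond orders in the IAO basis.

A few questions are open at this board, and we take them in turn along the path. Our eyes stay on C1, O4, C9 and O6, the four heavy atoms between which the two hydrogens travel. Where does the transition state lie? The transition state is reached at 49% of the stretch of the path in which the bonds change. Then how do H1 and H4 stand at that point, each between its old partner and its new one? 49% of the way along the stretch of the path in which the bonds change, the electronic energy at B3LYP-D3(BJ)/def2-SVP in the gas phase lies 34.2 kcal/mol above the complex of the two partners; H1-C9 measures 1.35 Å (bond order 0.45), H4-O6 measures 1.15 Å (0.49), H1-C1 measures 1.33 Å (0.47), O4-H4 measures 1.24 Å (0.39).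

How high is that point, counted as a barrier? The calculation gives a barrier of 34.2 kcal/mol in electronic energy above the complex of the two partners at B3LYP-D3(BJ)/def2-SVP in the gas phase. Beside it stands a barrier of 38.7 kcal/mol in electronic energy above the complex of the two partners at ωB97M-V/def2-TZVP//B3LYP-D3(BJ)/def2-SVP in the gas phase.

And by its bonds, is this transition state early, central or late? At the transition state the four forming and breaking bonds stand, on average, at 52% of their change in bond order; under 40% counts as early and over 60% as late, so it is central; the per cent of the stretch measures something else, the place on the way. Along the path the bonds change in one stage.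

We turn to H1-C1 and O4-H4 once more, on the product side of the transition state, with H1-C9 and H4-O6 beside them. 99% of the way along the stretch of the path in which the bonds change, the electronic energy at B3LYP-D3(BJ)/def2-SVP in the gas phase lies 18.8 kcal/mol above the complex of the two partners; H1-C9 measures 1.11 Å (bond order 0.87), H4-O6 measures 0.98 Å (0.79), H1-C1 measures 1.89 Å (0.06), O4-H4 measures 1.73 Å (0.08). The path goes on beyond the point at 99% of that stretch: the energy there is still 10.4 kcal/mol above the minimum at the product end of the path. The calculation has a reaction energy that comes to 8.4 kcal/mol in electronic energy between the minima at the two ends of the path at B3LYP-D3(BJ)/def2-SVP in the gas phase.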